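The bonds to be made and broken are read from the labelled reaction `C[C:6](=[CH2:1])[CH-:4][N+:5](c1ccc(F)cc1)=[CH2:3]>>C[C:6]1=[CH:4][N:5](c2ccc(F)cc2)[CH2:3][CH2:1]1`. As drawn, from left to right, this step is a 1,5-electrocyclisation of a C-vinyl azomethine ylide. One new bond stands on the product side, C3-C1, and no pair of atoms bonded in the reactant is separated in the product. In the drawing, N5-C3 drops to a single bond, C6-C1 drops to a single bond, and C4-C6 rises to a double bond. The reactant `[CH2:1]=[C:6](C)[CH-:4][N+:5](=[CH2:3])c1ccc(F)cc1` is built on an open chain of five atoms, C1, C6, C4, N5 and C3, with a formal positive charge on N5 and a formal negative charge on C4. Both ends of this chain are methylene carbons: C1 is double-bonded to C6, and C3 is double-bonded to N5. C6 carries a methyl group, C4 carries one hydrogen, and N5 carries a para-fluorophenyl group. The product `C[C:6]1=[CH:4][N:5](c2ccc(F)cc2)[CH2:3][CH2:1]1` is a neutral molecule whose five-membered ring consists of those five chain atoms, one nitrogen and four carbons. The formal charges on N5 and C4 are gone, and N5 has three single bonds, to C4, to C3 and to the fluorinated aromatic ring. The comparison is of electronic energies in the gas phase; by reaction energy is meant the difference between the reactant and the product, each at its lowest located minimum; one set of geometries, optimised at B3LYP-D3(BJ)/def2-SVP, serves both levels. This step's reaction energy reads -44.8 kcal/mol at B3LYP-D3(BJ)/def2-SVP and -40.8 kcal/mol at B3LYP-D3(BJ)/def2-TZVP; the shift is +4.0 kcal/mol. In this class, with 124 steps counted, the shift has its median at +2.9 kcal/mol; +2.3 kcal/mol to +3.9 kcal/mol holds eight of ten; this step is among those counted and lies over that span. Given a further step of the class, its reaction energy at B3LYP-D3(BJ)/def2-SVP plus 2.9 kcal/mol stands for the one at B3LYP-D3(BJ)/def2-TZVP, give or take 1.0 kcal/mol (how far that span reaches from its median); the margin tells how well the one level can stand in for the other in this class, not how accurate either is. For this step the rule yields -44.8 kcal/mol plus 2.9 kcal/mol, that is -41.9 kcal/mol, where B3LYP-D3(BJ)/def2-TZVP gives -40.8 kcal/mol, a gap of 1.1 kcal/mol, outside the margin.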